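Two bonds have to break in `O=[C:6]1[O:7][CH2:8][CH:1]=[CH:3][C@@H:4]1c1ccncc1`: C4-C6 and C8-O7. C4-C3 rises to a double bond, C1-C8 rises to a double bond, O7-C6 rises to a double bond, and C3-C1 drops to a single bond. The drawn ring has six atoms, C4, C6, O7, C8, C1 and C3, and a pyridine ring stands on C4.

What leaves, and what stays behind? Once C4-C6 and C8-O7 are cut, C6 departs with O7 and its carbonyl oxygen as `O=C=O`. The chain of C4, C3, C1 and C8 remains as the diene `[CH2:8]=[CH:1]/[CH:3]=[CH:4]/c1ccncc1`, and it carries the pyridine ring on C4.

How high is the saddle point of this change, and how far does that number differ from one level to the next? The saddle point and the minima on both sides were optimised at B3LYP-D3(BJ)/def2-SVP; each further level is a single point on those geometries. Barriers are counted from the reactant at its lowest located minimum; unless something else is named they are given in electronic energy, in the gas phase, at B3LYP-D3(BJ)/def2-SVP. For this step the calculation finds a barrier in electronic energy above the reactant at its lowest located minimum at B3LYP-D3(BJ)/def2-SVP in the gas phase that comes to 37.8 kcal/mol. The two sides of the reaction are separated by a reaction energy in electronic energy between the separate, relaxed molecules of the two sides at B3LYP-D3(BJ)/def2-SVP in the gas phase that comes to -5.1 kcal/mol.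

What does the same functional give with a second basis set? The single point at B3LYP-D3(BJ)/def2-TZVP has a barrier in electronic energy above the reactant at its lowest located minimum at B3LYP-D3(BJ)/def2-TZVP//B3LYP-D3(BJ)/def2-SVP in the gas phase that comes to 35.1 kcal/mol. The products stand at a reaction energy in electronic energy between the separate, relaxed molecules of the two sides at B3LYP-D3(BJ)/def2-TZVP//B3LYP-D3(BJ)/def2-SVP in the gas phase that comes to -11.6 kcal/mol. Set against B3LYP-D3(BJ)/def2-SVP, B3LYP-D3(BJ)/def2-TZVP//B3LYP-D3(BJ)/def2-SVP lowers the barrier, counted from the reactant at its lowest located minimum, by 2.7 kcal/mol, both in electronic energy in the gas phase.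

What happens with a second functional on the starting basis set? Here the step has a barrier in electronic energy above the reactant at its lowest located minimum at PBE0-D3(BJ)/def2-SVP//B3LYP-D3(BJ)/def2-SVP in the gas phase that comes to 43.0 kcal/mol. Its products stand at a reaction energy in electronic energy between the separate, relaxed molecules of the two sides at PBE0-D3(BJ)/def2-SVP//B3LYP-D3(BJ)/def2-SVP in the gas phase that comes to 2.0 kcal/mol. Set against B3LYP-D3(BJ)/def2-SVP, PBE0-D3(BJ)/def2-SVP//B3LYP-D3(BJ)/def2-SVP raises the barrier, counted from the reactant at its lowest located minimum, by 5.2 kcal/mol, both in electronic energy in the gas phase.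

One combination remains: the second functional with the second basis set. For that pairing the saddle point comes out with a barrier in electronic energy above the reactant at its lowest located minimum at PBE0-D3(BJ)/def2-TZVP//B3LYP-D3(BJ)/def2-SVP in the gas phase that comes to 40.8 kcal/mol. The products of the step stand at a reaction energy in electronic energy between the separate, relaxed molecules of the two sides at PBE0-D3(BJ)/def2-TZVP//B3LYP-D3(BJ)/def2-SVP in the gas phase that comes to -3.0 kcal/mol. Set against B3LYP-D3(BJ)/def2-SVP, PBE0-D3(BJ)/def2-TZVP//B3LYP-D3(BJ)/def2-SVP raises the barrier, counted from the reactant at its lowest located minimum, by 3.0 kcal/mol, both in electronic energy in the gas phase.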